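`CC(=O)OC[c:9]1[n:7][n:4][n:5](-c2ccccc2)[n:3]1`

Groups at the reacting atoms, straight from the drawing: a phenyl group on N5 and an acetoxymethyl arm on C9, in `CC(=O)OC[c:9]1[n:7][n:4][n:5](-c2ccccc2)[n:3]1>>CC(=O)OC[C:9]#[N+:3][N-:5]c1ccccc1.[N:7]#[N:4]`. The step drawn here, read from left to right, is a loss of dinitrogen from a 2-substituted tetrazole to a nitrile imine.

The left side is one neutral molecule, `CC(=O)OC[c:9]1[n:7][n:4][n:5](-c2ccccc2)[n:3]1`, a five-membered ring of one carbon and four nitrogens. The ring carbon is C9, and its arm starts with a methylene carbon; the oxygen on that methylene belongs to an acetate ester, whose carbonyl carbon carries a methyl group. N5 is the one ring nitrogen that bears a substituent, and the other three, N3, N4 and N7, carry none. Two ring bonds break, C9-N7 and N5-N4. Those two breaks cut N7 and N4 out of the ring as a separate molecule, dinitrogen, `[N:7]#[N:4]`, where N4-N7 is drawn as a triple bond. The other product, `CC(=O)OC[C:9]#[N+:3][N-:5]c1ccccc1`, is an open chain with formal charges on two atoms: plus on N3, minus on N5. C9-N3 is drawn there as a triple bond. Neither triple bond joins a new pair of atoms: C9 and N3 are ring neighbours on the left side, just as N4 and N7 are.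

The geometries, the harmonic frequencies and the energies all come from one level, B3LYP-D3(BJ)/def2-SVP in the gas phase; both reaction energies are taken between the separate, relaxed molecules of the two sides, the reactant side's energy being taken off the product side's; throughout this class one molecule becomes two; each species counts as an ideal gas at 1 atm, 298.15 K. The correction of this step is -15.3 kcal/mol: its reaction energy is 18.3 kcal/mol in electronic energy and 3.0 kcal/mol in free energy. By itself the entropy term is -12.2 kcal/mol: each of the two products has translation and rotation of its own, where the one reactant had a single share; zero-point energy and thermal enthalpy make up the other -3.1 kcal/mol of the correction. Over 8,144 computed steps of every class in which one molecule becomes two (up to 24 non-hydrogen atoms), -15.1 kcal/mol is the median correction, and from -17.1 kcal/mol to -13.3 kcal/mol lie four in five; where no class is known, take 15.1 kcal/mol off the electronic reaction energy and keep a margin of 2.0 kcal/mol. The margin is too narrow for some kinds of splitting, though, which take off about 18 kcal/mol. Counting this class alone, 274 steps give a median correction of -16.5 kcal/mol, four in five between -17.2 kcal/mol and -15.7 kcal/mol; this step's own correction lies over that range. The class's rule gives a further step's reaction energy in free energy as its electronic reaction energy less 16.5 kcal/mol, give or take 0.8 kcal/mol, that range's farthest reach from its median; a margin here is on the correction alone, not on the reaction energy's own accuracy. This step by the coarser rule: 3.2 kcal/mol, against 3.0 kcal/mol from the calculation, a gap of 0.2 kcal/mol, inside that rule's margin of 2.0 kcal/mol. By the class's rule the estimate is 18.3 kcal/mol less 16.5 kcal/mol, or 1.8 kcal/mol: a gap of 1.2 kcal/mol to the computed 3.0 kcal/mol, outside that rule's margin of 0.8 kcal/mol; on this step the rule by the count of molecules is the closer of the two.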